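Start with what is drawn, and keep your eye on the groups: `CN[C:5]#[N:4].C[O:8][CH:9](C)[CH3:7]>>C[CH:9]=[CH2:7].CN/[C:5](=[N:4]/[H])[O:8]C`. What sits on C5? A methylamino group, and C5 is triple-bonded to N4. What about the ether? O8 carries a methyl group and C9. C9 bears a methyl group and C7, and C7 is a methyl carbon that holds H7.

Now read across the arrow. What has to change? Two bonds form, H7-N4 and O8-C5. Two bonds break, C7-H7 and C9-O8. C9-C7 rises to a double bond, and C5-N4, drawn triple on the left, is drawn double on the right. You can trace it atom by atom: H7 passes from C7 to N4, and O8 passes from C9 to C5. At the saddle point, these reacting atoms form a ring of six atoms.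

Where was that saddle point found? It was optimised, along with the minima on both sides, at B3LYP-D3(BJ)/def2-SVP. Each other level here is a single point on those geometries. So you have two questions to keep in mind. How high is the barrier at each level? And how far does the number differ from one level to the next?

The level is B3LYP-D3(BJ)/def2-SVP in the gas phase and the energies are given in electronic energy, unless something else is named; a barrier is counted from the separated molecules. For the geometry's own level, the calculation gives a barrier in electronic energy above the separated molecules at B3LYP-D3(BJ)/def2-SVP in the gas phase that comes to 57.9 kcal/mol. A single point on the saddle point and its minima gives a barrier in electronic energy above the separated molecules at M06-2X/def2-TZVP//B3LYP-D3(BJ)/def2-SVP in the gas phase that comes to 69.3 kcal/mol. A second single point gives a barrier in electronic energy above the separated molecules at ωB97M-V/def2-TZVP//B3LYP-D3(BJ)/def2-SVP in the gas phase that comes to 67.0 kcal/mol.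

What about the two sides of the arrow themselves? Here you start from a reaction energy in electronic energy between the separate, relaxed molecules of the two sides at B3LYP-D3(BJ)/def2-SVP in the gas phase that comes to -5.4 kcal/mol. Next comes a reaction energy in electronic energy between the separate, relaxed molecules of the two sides at M06-2X/def2-TZVP//B3LYP-D3(BJ)/def2-SVP in the gas phase that comes to -3.7 kcal/mol. The second single point yields a reaction energy in electronic energy between the separate, relaxed molecules of the two sides at ωB97M-V/def2-TZVP//B3LYP-D3(BJ)/def2-SVP in the gas phase that comes to -4.4 kcal/mol.

So what separates each single point from the geometry's own level? Take them in the same order, one at a time. For the first, going from B3LYP-D3(BJ)/def2-SVP to M06-2X/def2-TZVP//B3LYP-D3(BJ)/def2-SVP, in electronic energy in the gas phase, raises the barrier, counted from the separated molecules, by 11.4 kcal/mol. For the second, going from B3LYP-D3(BJ)/def2-SVP to ωB97M-V/def2-TZVP//B3LYP-D3(BJ)/def2-SVP, in electronic energy in the gas phase, raises the barrier, counted from the separated molecules, by 9.0 kcal/mol.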